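The question set is to follow the step `CO[C:2]1=[CH:6][C@@H:5](c2ccccc2)[O:4][C:1](=O)[CH2:7]1>>CO[C:2](/[CH:6]=[CH:5]\c1ccccc1)=[CH2:7].O=[C:1]=[O:4]` along its path and to say which bonds change, in what order and over what barrier.

In the reactant, C2 carries a methoxy group and is double-bonded to C6. C5 carries a phenyl group and is joined to C6 and to O4. C1 is the carbonyl carbon, bonded to O4 and to the methylene carbon C7, and C7 is bonded to C2. The reactant holds a six-membered ring. As drawn, from left to right, this step is a retro-hetero-Diels-Alder loss of carbon dioxide from a 3,6-dihydro-2-pyranone to a diene.

C5-O4 and C7-C1 break. C7-C2 rises to a double bond, C6-C5 rises to a double bond, O4-C1 rises to a double bond, and C2-C6 drops to a single bond. The methoxy group stays on C2 and the phenyl group stays on C5, while C1 leaves with O4 and its carbonyl oxygen as carbon dioxide.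

The forecaster reasoned that positive character would develop at C5 as C5-O4 stretched. It reasoned that the phenyl group and the methoxy group would share this charge. The forecaster thought that O4 would take up negative charge in a carboxylate-like fragment. C5-O4 was expected to change first, while C7-C1 was expected to lag. The forecaster expected no intermediate, so it reasoned that the path would run in a single stage. The forecaster argued that the two groups would lower the barrier, and that the breaking of two single bonds would still cost energy. Charge separation should peak with C5-O4 largely broken and C7-C1 only beginning to stretch, so the transition state should sit midway.

For the path itself, the level is B3LYP-D3(BJ)/def2-SVP in the gas phase and the energies are given in electronic energy, unless something else is named; a barrier is counted from the minimum at the reactant end of the path. Throughout, the bond orders are of Wiberg's kind, in the IAO basis. Looking at C5-O4, at 26% of the stretch of the path in which the bonds change the electronic energy at B3LYP-D3(BJ)/def2-SVP in the gas phase is 22.5 kcal/mol above the minimum at the reactant end of the path, with C7-C1 at 1.56 Å (bond order 0.89), C5-O4 at 1.93 Å (0.54).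

Where does the transition state lie? The transition state lies at 50% of the stretch of the path in which the bonds change. The blind forecast that the transition state would be central holds: judged by how far the bond changes have come, the transition state is central. The saddle point carries a barrier in electronic energy above the minimum at the reactant end of the path at B3LYP-D3(BJ)/def2-SVP in the gas phase that comes to 27.5 kcal/mol. Beside it stands a barrier in electronic energy above the minimum at the reactant end of the path at ωB97M-V/def2-TZVP//B3LYP-D3(BJ)/def2-SVP in the gas phase that comes to 33.7 kcal/mol. On the height, the blind forecast of 31.0 kcal/mol for the barrier in electronic energy above the minimum at the reactant end of the path at B3LYP-D3(BJ)/def2-SVP in the gas phase came out 3.5 kcal/mol too high.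

Do the two breaking bonds change together or one after the other? C5-O4 reaches half of its change at 32% of the stretch of the path in which the bonds change, and C7-C1 reaches half of its change at 68% of that stretch. At the transition state, C7-C1 is less advanced than C5-O4. The blind forecast that C5-O4 would change before C7-C1 along the path holds: along the path C7-C1 lags behind C5-O4. As for the shape of the profile, the forecast that the path would run in one stage holds: the path has a single stage.

Now the bond to look at is C7-C1: at 76% of the stretch of the path in which the bonds change the electronic energy at B3LYP-D3(BJ)/def2-SVP in the gas phase is 21.3 kcal/mol above the minimum at the reactant end of the path, with C7-C1 at 2.00 Å (bond order 0.34), C5-O4 at 2.53 Å (0.04). At 76% of that stretch the path is not yet at its end: the energy there lies 25.8 kcal/mol above the minimum at the product end of the path. The step as a whole has a -4.5 kcal/mol reaction energy in electronic energy between the minima at the two ends of the path at B3LYP-D3(BJ)/def2-SVP in the gas phase.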